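Both reactions share one skeleton, seen in the tert-butyl member: `CC(C)(C)[C@@H:3]1[C:4](C)=[CH:8][S:6]1>>CC(C)(C)/[CH:3]=[C:4](\C)[CH:8]=[S:6]`. The ring has four atoms, three carbons and one sulfur, and a methyl group stands on C4. In both reactions S6-C3 breaks, C4-C3 rises to a double bond, S6-C8 rises to a double bond and C8-C4 drops to a single bond, and the ring opens to a chain.

One thing differs, the group on C3. In the tert-butyl member a carbon joins that group to the ring; in the isopropoxy member, `C[C:4]1=[CH:8][S:6][C@@H:3]1OC(C)C`, an oxygen does. C3 is an atom that loses a bond, S6-C3, and the varied group sits directly on it. What does the exchange do to the barrier, and what do the two transition states look like?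

The barrier comes first. Unless something else is named, an energy here is an electronic energy at ωB97M-V/def2-TZVP on geometries from B3LYP-D3(BJ)/def2-SVP in the gas phase and a barrier is counted from the reactant at its lowest located minimum. For the ring opening, from the isopropoxy member to the tert-butyl member the barrier in electronic energy above the reactant at its lowest located minimum at ωB97M-V/def2-TZVP//B3LYP-D3(BJ)/def2-SVP in the gas phase goes up by 15.5 kcal/mol, from 14.4 kcal/mol to 29.9 kcal/mol.

The bond to ask about at each transition state is the one that breaks, on the very atom that carries the group. How long has S6-C3 become there? In the optimised structures, S6-C3 at the transition state of the isopropoxy member, 2.47 Å, is shorter than that bond at the transition state of the tert-butyl member, 2.53 Å.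

How far has the same bond come on its way from reactant to product? Bond orders are Wiberg bond orders in the IAO basis, at B3LYP-D3(BJ)/def2-SVP. On this measure, the share of its change in bond order that S6-C3 has made at the transition state of the isopropoxy member, 52%, and that at the transition state of the tert-butyl member, 52%, are about the same.

And where along the path do the two saddle points stand? In the calculation, the transition state is central in both members.

Where does each step end, once the chain has formed? For the two open chains, the reaction energy in electronic energy between the reactant and the product, each at its lowest located minimum at ωB97M-V/def2-TZVP//B3LYP-D3(BJ)/def2-SVP in the gas phase for the tert-butyl member, 0.9 kcal/mol, is higher than that for the isopropoxy member, -9.6 kcal/mol.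

How high do the two barriers come out at the level that supplied the geometries? For the two ring openings, the barrier in electronic energy above the reactant at its lowest located minimum at B3LYP-D3(BJ)/def2-SVP in the gas phase for the tert-butyl member, 24.0 kcal/mol, is higher than that for the isopropoxy member, 8.8 kcal/mol.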